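Start with the groups at the reacting atoms, as you can read them off the drawing: `CC(=O)c1cc[c:3]([O:7]/[C:5](C)=[N:8]/C)cc1>>CC(=O)c1cc[c:3]([N:8](C)[C:5](C)=[O:7])cc1`. As drawn, from left to right, this step is a Chapman rearrangement. What sits on C3? C3 belongs to a benzene ring: it has a ring carbon on either side, it carries O7, and it bears no hydrogen. The ring itself has six carbons and two substituents, and they stand para to each other. The second substituent is an acetyl group, a ketone with its own methyl group and its own oxygen, and none of its bonds is among those that change here.

And what sits on O7? O7 has two neighbours, C3 and C5. C5 bears a methyl group, a single bond to O7 and a double bond to N8, which makes the reactant an aryl imidate. N8 bears a methyl group of its own and has no bond to the ring. How far apart are C3 and N8 as drawn? Count along the chain C3, O7, C5, N8: three bonds.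

Reactant and product are isomers, so which bonds change? One bond forms and one breaks, and two more change their order. C3-N8 forms. C3-O7 breaks. O7-C5 rises to a double bond. C5-N8 drops to a single bond.

What is new in the product? C3 now bears N8 in place of O7, and N8 bears the ring, its methyl group and C5. C5 keeps its methyl group and holds O7 as a carbonyl oxygen, which makes the product an amide.

Both barriers count from the reactant at its lowest located minimum, at B3LYP-D3(BJ)/def2-SVP in the gas phase, with geometries and harmonic frequencies of that level; in this class one molecule passes through the saddle point. Vibrations keep half a quantum each even at absolute zero: the zero-point energy; its change on the way to the saddle point goes into the barrier. A correction of -1.4 kcal/mol leads from 37.1 kcal/mol in electronic energy to 35.7 kcal/mol with zero-point energy. In the 127 reactions counted for this class the median correction is -1.7 kcal/mol, four in five from -1.9 kcal/mol to -1.4 kcal/mol. Among these reactions a correction of -1.7 kcal/mol brought the electronic barrier to the one with zero-point energy, within a margin of 0.3 kcal/mol, in at least four cases in five. Here: 37.1 kcal/mol less 1.7 kcal/mol leaves 35.4 kcal/mol, against 35.7 kcal/mol computed: 0.3 kcal/mol apart, inside the margin.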